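Three bonds are at stake in `CC(C)C[C:5]1([N+:3](=[O:9])[O-:7])CC[CH2:2]1>>CC(C)C[C:5]1=[CH:2]CC1.[N:3](=[O:9])[OH:7]`: H2-O7 forms, and H2-C2 and C5-N3 break. The step drawn here, read from left to right, is a five-centre loss of nitrous acid from a nitroalkane. The reactant carries a four-membered carbon ring. C5 is a ring carbon bearing the nitro group, attached through N3, and an isobutyl chain. C2 is the ring neighbour of C5 and bears H2, and O7 is an oxygen of the nitro group. With H2 and the nitro group gone from these two ring carbons, C2-C5 rises to a double bond. For what comes next, bond orders are Wiberg bond orders in the IAO basis and charges are IAO charges, at B3LYP-D3(BJ)/def2-SVP.

Does the hydrogen move from carbon to oxygen on its own, apart from the loss of the carbon-nitrogen link? Do the bonds change in separate stages along the path? In the calculation, along the path the bonds change in one stage, and along the path H2-C2 and H2-O7 change together.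

Now the geometry. The starting structure has H2-C2 measuring 1.10 Å at the reactant end of the path and C5-N3 measuring 1.52 Å. The nitrous acid side of the path has H2-O7 measuring 0.98 Å at the product end of the path. What do the three bonds look like between these ends? The optimised structure has 1.28 Å for H2-O7 and 1.35 Å for H2-C2 and 2.30 Å for C5-N3 at the transition state. How far has each bond come there? H2-O7 has made 52% of its change in bond order, H2-C2 has made 57% of its change in bond order and C5-N3 has made 78% of its change in bond order. On average the three forming and breaking bonds stand at 62% of their change in bond order, and the transition state is late.

What has become of the ring bond and the nitro group by then? The same structure shows a bond order of 1.37 for C2-C5 at the transition state, with a bond order of 1.32 for N3-O7 and a bond order of 1.69 for N3-O9 in the nitro group.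

Which way does charge move on the two atoms that change partners? The reactant has N3 with a charge of 0.55 e at the reactant end of the path, and the computed saddle point has N3 with a charge of 0.26 e at the transition state. The reactant has H2 with a charge of 0.15 e at the reactant end of the path, and the saddle point has H2 with a charge of 0.28 e at the transition state.

How high is the climb? Unless something else is named, barriers are counted from the minimum at the reactant end of the path and given in electronic energy, in the gas phase, at ωB97X-D/def2-TZVP//B3LYP-D3(BJ)/def2-SVP. The calculation gives a barrier of 47.8 kcal/mol above the minimum at the reactant end of the path, in electronic energy at ωB97X-D/def2-TZVP//B3LYP-D3(BJ)/def2-SVP in the gas phase. And where does the step end? The computed path ends with an 18.7 kcal/mol reaction energy between the minima at the two ends of the path, in electronic energy at ωB97X-D/def2-TZVP//B3LYP-D3(BJ)/def2-SVP in the gas phase.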